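Start with what is drawn: `CC[C:9]1=[CH:5][CH2:7][N:2]=[N:8][C@H:1]1c1ccccc1` and `F[C:9]1=[CH:5][CH2:7][N:2]=[N:8][C@H:1]1c1ccccc1`. Each is a six-membered ring. C1 carries the phenyl group and is bonded to N8, N8 is double-bonded to N2, N2 is bonded to C7, C7 to C5, and C5 is double-bonded to C9, which closes the ring back to C1. The two molecules differ in the group on C9 alone: ethyl in one member, fluoro in the other.

Both lose dinitrogen. C7-N2 breaks and C1-N8 breaks, while C7-C5 and C9-C1 each rise to a double bond, N2-N8 rises to a triple bond and C5-C9 drops to a single bond. The varied group therefore stands on an atom that breaks no bond of its own. C9 is next to C1 and two bonds from C7.

What could a group in that position do to the barrier? The forecaster reasoned that ethyl would support the conjugation growing at C9 as the diene forms. The forecaster argued that fluorine would draw electron density from the part of the ring that must supply it to the departing nitrogen. The forecaster expected the ethyl member to have the lower barrier and guessed a definite gap between the two.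

Barriers are counted from the reactant at its lowest located minimum; unless something else is named they are given in electronic energy, in the gas phase, at ωB97M-V/def2-TZVP//B3LYP-D3(BJ)/def2-SVP. On the ranking of the two members, the blind forecast that the ethyl member would have the lower barrier does not hold: the barrier in electronic energy above the reactant at its lowest located minimum at ωB97M-V/def2-TZVP//B3LYP-D3(BJ)/def2-SVP in the gas phase for the ethyl member, 12.1 kcal/mol, is higher than that for the fluoro member, 10.7 kcal/mol. The blind forecast of 1.5 kcal/mol for the gap by which the ethyl member would lie below the other, both barriers taken in electronic energy above the reactant at its lowest located minimum at ωB97M-V/def2-TZVP//B3LYP-D3(BJ)/def2-SVP in the gas phase, came out 2.9 kcal/mol too large. From ethyl to fluoro, then, the barrier in electronic energy above the reactant at its lowest located minimum at ωB97M-V/def2-TZVP//B3LYP-D3(BJ)/def2-SVP in the gas phase of the fluoro member lies 1.4 kcal/mol below that of the ethyl member.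

What does each transition state look like? The yardstick comes first: the charges are IAO charges and the bond orders are of Wiberg's kind, in the IAO basis, at B3LYP-D3(BJ)/def2-SVP. The transition state is early in both members.

C1 is bonded to C9. The next bond to ask about is C1-N8. How far has that bond come, and what charges sit on the other reacting atoms? The two members are about the same in the share of its change in bond order that C1-N8 has made, the charge on C7, the charge on N8 and the charge on N2, all at the transition state.

The other bond that breaks is C7-N2. How far has it come in each member? The share of its change in bond order that C7-N2 has made at the transition state of the fluoro member, 24%, is smaller than that at the transition state of the ethyl member, 33%.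

That leaves C1 itself, the neighbour of the group. The charge on C1 at the transition state of the fluoro member, -0.13 e, is more negative than that at the transition state of the ethyl member, -0.09 e.

Where does each step end? The reaction energy in electronic energy between the separate, relaxed molecules of the two sides at ωB97M-V/def2-TZVP//B3LYP-D3(BJ)/def2-SVP in the gas phase for the ethyl member, -36.5 kcal/mol, is higher than that for the fluoro member, -42.0 kcal/mol.

A sceptic asks last how the barriers look at the level used for the geometries. The barrier in electronic energy above the reactant at its lowest located minimum at B3LYP-D3(BJ)/def2-SVP in the gas phase for the ethyl member, 9.2 kcal/mol, is higher than that for the fluoro member, 6.7 kcal/mol.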